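`[BH3-:5][NH3+:3].COC(OC)/[CH:1]=[N:9]/C`

Four bonds to hydrogen have to be made or broken here, H3-N9, H5-C1, H3-N3 and B5-H5, and their heavy atoms carry the labels of this drawing: `[BH3-:5][NH3+:3].COC(OC)/[CH:1]=[N:9]/C>>[BH2:5][NH2:3].COC(OC)[CH2:1][NH:9]C`. The step drawn here, read from left to right, is a transfer of two hydrogens from an amine borane to an imine.

The amine borane is `[BH3-:5][NH3+:3]`: one boron, B5, joined by a single bond to one nitrogen, N3. B5 carries three hydrogens, and H5 is one of them. N3 also carries three hydrogens, and H3 is one of them. As drawn, B5 has a formal negative charge and N3 a formal positive charge. This molecule holds no carbon at all.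

The imine is `C/[N:9]=[CH:1]/C(OC)OC`. Its double bond joins C1 to N9 and is drawn as the E isomer. N9 carries a methyl group and, as drawn, no hydrogen. C1 carries one hydrogen and one further carbon, and that carbon bears two methoxy groups and a hydrogen of its own. The methyl group and both methoxy groups stand unchanged on the two sides of the arrow.

H3 starts on the nitrogen of the amine borane and ends on the nitrogen of the imine: H3-N3 breaks and H3-N9 forms. H5 starts on boron and ends on the imine carbon: B5-H5 breaks and H5-C1 forms. C1-N9 drops to a single bond.

The amine `C[NH:9][CH2:1]C(OC)OC` has the former H3 on N9 and H5 beside the old hydrogen on C1, now a methylene carbon. The other product, `[BH2:5][NH2:3]`, has two hydrogens each on B5 and N3 and is drawn neutral.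

Both barriers count from the separated molecules, at B3LYP-D3(BJ)/def2-SVP in the gas phase, with geometries and harmonic frequencies of that level; in this class two molecules meet at the saddle point. Zero-point energy is what a molecule's vibrations keep at absolute zero; a barrier takes in its change from starting point to saddle point. 3.4 kcal/mol in electronic energy, 2.4 kcal/mol with zero-point energy: a correction of -1.0 kcal/mol. Four in five of 49 counted reactions of the class show a correction from -1.9 kcal/mol to -0.8 kcal/mol, median -1.3 kcal/mol. Taking 1.3 kcal/mol off the electronic barrier of each of these reactions gave the one with zero-point energy to within 0.6 kcal/mol in at least four cases in five: the margin to keep. 3.4 kcal/mol less 1.3 kcal/mol leaves 2.1 kcal/mol; computed: 2.4 kcal/mol; the gap, 0.3 kcal/mol, lies inside the margin. This step's electronic barrier is better taken from ωB97M-V/def2-TZVP, which on the same geometries gives 12.0 kcal/mol.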